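`N#CC[C:9]#[N+:5][S-:7].CC(=O)O[CH:2]=[C:1](C)C>>CC(=O)O[C@@H:2]1[S:7][N:5]=[C:9](CC#N)[C:1]1(C)C`

`N#CC[C:9]#[N+:5][S-:7].C[C:1](C)=[CH:2]C=O>>C[C:1]1(C)[C:9](CC#N)=[N:5][S:7][C@H:2]1C=O`

The two reactions drawn here belong to one class: read from left to right, each is a 1,3-dipolar cycloaddition of a nitrile sulfide to an alkene.

The two reactions differ at a single position, the group on C2: the acetoxy member carries an acetoxy group there, attached through its ester oxygen, and the formyl member carries a formyl group, attached through its carbonyl carbon. The nitrile sulfide is the same molecule in both: a chain of C9, N5 and S7, with a triple bond between C9 and N5, a positive formal charge on N5, a negative formal charge on S7 and a cyanomethyl group on C9. The alkene has its double bond between C1 and C2; C1 bears two methyl groups, and C2 bears one hydrogen besides the group that varies. In each reaction two bonds form: C9-C1 forms between the carbon end of the nitrile sulfide and the dimethyl-substituted alkene carbon, and S7-C2 forms between its sulfur end and the other alkene carbon. No bond breaks. C1-C2 drops to a single bond, and C9-N5 is drawn double in the product. The group that varies thus stands directly on a reacting atom, C2, which gains the bond to S7. Each product is a neutral five-membered ring of S7, N5, C9, C1 and C2, and every substituent stays on the atom that bore it.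

Gaps of 1.0 kcal/mol or less are left uncalled; the barriers are given in electronic energy, all of them at B3LYP-D3(BJ)/def2-SVP; the geometries come from the gas phase for both media; the zero of both barriers is the separated molecules. In the gas phase the calculation gives 3.9 kcal/mol for the acetoxy member and 2.6 kcal/mol for the formyl member; the gap is 1.3 kcal/mol, and the lower barrier is the formyl member's. The acetoxy member comes to a barrier of 7.5 kcal/mol in a conductor-like polarizable continuum model of acetonitrile, the formyl member to one of 6.8 kcal/mol; the gap, 0.7 kcal/mol, is too close to call. The change from the gas phase to the conductor-like model of acetonitrile moves the acetoxy member's barrier by +3.6 kcal/mol and the formyl member's by +4.2 kcal/mol; the gap, the formyl member's barrier less the acetoxy member's, goes from -1.3 kcal/mol to -0.7 kcal/mol: a move of 0.6 kcal/mol. Among 522 counted pairs that 364 reactions of the class form, a single barrier moves by a median of 2.9 kcal/mol, the gap of a pair by a median of 0.6 kcal/mol, signs left aside; eight of ten gaps stay within 1.2 kcal/mol; the order that is called in the gas phase, in 284 pairs, stands in the conductor-like model of acetonitrile in 235, is turned round in 1 and is too close to call in 48; this pair is one of those counted. With a further pair of the class in view, what the gap is in the gas phase serves as the estimate in the conductor-like model of acetonitrile, and eight of ten stay within 1.2 kcal/mol of that; against a gap's 0.6 kcal/mol, a barrier's own median move is 2.9 kcal/mol: twice as much or more; these numbers are on the change of medium alone, not on how true the continuum model is. For this pair the gap's move is 0.6 kcal/mol: within the 1.2 kcal/mol that covers eight cases of ten; the pair's order, called in the gas phase, comes too close to call in the conductor-like model of acetonitrile.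

How often such an estimate holds was counted on some computed cases of the class; for further cases it may hold less often.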